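`CC(C)C[S:5][O:3][CH2:1][C:2]#[CH:6]`

Sulfur S5 in `CC(C)C[S:5][O:3][CH2:1][C:2]#[CH:6]` carries an isobutyl group and O3, through two single bonds, with no charge drawn. O3 links on to C1, a methylene carbon with two hydrogens, and C1 is attached to C2, one end of a carbon-carbon triple bond. The other end of that triple bond, C6, bears one hydrogen, so the alkyne is terminal. Drawn in full, the step is `CC(C)C[S:5][O:3][CH2:1][C:2]#[CH:6]>>CC(C)C[S@:5]([CH:6]=[C:2]=[CH2:1])=[O:3]`. The step drawn here, read from left to right, is a [2,3]-sigmatropic rearrangement of a propargylic sulfenate to an allenyl sulfoxide.

The reactant is one open chain with no ring anywhere: the isobutyl group, then S5, O3, C1, C2 and C6 in a row. The isobutyl group stands on S5 on both sides of the arrow, and none of its bonds changes. S5 and C6 have no bond between them in the reactant, and C6-S5 forms as the one new bond of the step. C1-O3 is the one bond that breaks, so the three-carbon unit leaves oxygen and stays attached to sulfur through its other end. At the saddle point the reacting atoms C1, C2, C6, S5 and O3 form a ring of five atoms. C2-C1 rises to a double bond, O3-S5 rises to a double bond, and C6-C2 is triple in the reactant and double in the product.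

In `[CH2:1]=[C:2]=[CH:6][S@:5](=[O:3])CC(C)C`, S5 now bears the isobutyl group, a doubly bonded O3 and C6, and the drawing fixes one configuration at S5. C2 now bears two double bonds, to C1 and to C6, which makes an allene; C1 is its methylene end, and C6 keeps its hydrogen.

Barriers from the reactant at its lowest located minimum, in electronic energy, in the gas phase, on geometries optimised at B3LYP-D3(BJ)/def2-SVP. This step's barrier is 21.7 kcal/mol at B3LYP-D3(BJ)/def2-SVP and 22.5 kcal/mol at ωB97M-V/def2-TZVP: it moves by +0.8 kcal/mol. The class's own record, 66 steps computed alike: a median move of +1.5 kcal/mol, eight of ten from +0.2 kcal/mol to +2.8 kcal/mol: this step lies inside that span. A next step of this class computed alike: its barrier at B3LYP-D3(BJ)/def2-SVP plus the class's median, give or take 1.3 kcal/mol, is what to expect at ωB97M-V/def2-TZVP: it held in eight of ten or more of these steps. On this step itself 21.7 kcal/mol with the median added gives 23.2 kcal/mol, 0.7 kcal/mol from the 22.5 kcal/mol at ωB97M-V/def2-TZVP: within that allowance; taken as it is, the barrier at B3LYP-D3(BJ)/def2-SVP misses that at ωB97M-V/def2-TZVP by 0.8 kcal/mol; this step is itself among the 66 steps counted.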